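How far apart do two kinds of calculation put the barrier of the step `C/[N:6]=[CH:5]\[C:2](C)(O)[OH:7]>>C[N:6]1[C@H:5]([OH:7])[C@@:2]1(C)O`, where does this step stand among its like, and what is to be allowed for on a next step of the same kind? In the reactant C2 bears a methyl group and two hydroxyl groups, and the oxygen of one of them is O7; the neighbour of C2 is C5, which bears one hydrogen and stands in a double bond to N6, and N6 bears a methyl group. A class here gathers steps in which the same bonds change; in this step a carbon-nitrogen bond forms, a carbon-oxygen bond forms, a carbon-oxygen bond breaks and a carbon-nitrogen double bond becomes a single bond; its fellow members are steps that start from one molecule, from a public data set, recomputed here. For the class it counts which bonds change and which of them share an atom, nothing else in the molecule; no member has more than 9 non-hydrogen atoms. The reactant is an imine whose carbon end, C5, carries a geminal diol carbon. O7 changes carbon: C2-O7 breaks and C5-O7 forms. The imine nitrogen N6 gains a bond to the diol carbon as C2-N6 forms, and C5-N6 drops to a single bond. At the saddle point C2, O7, C5 and N6 form a ring of four atoms. The product is an aziridine, with a new ring of three atoms made up of N6, C5 and C2; C5 now bears a hydrogen and the hydroxyl group of O7, C2 a methyl group and one hydroxyl group, and N6 a methyl group. As drawn, C2 and C5 are both stereocentres. Geometries from B3LYP-D3(BJ)/def2-SVP; on them electronic energies in the gas phase, barriers from the minimum at the reactant end of the path. This step's barrier is 71.9 kcal/mol at B3LYP-D3(BJ)/def2-SVP and 74.9 kcal/mol at ωB97M-V/def2-TZVP: it moves by +3.0 kcal/mol. Of its class 74 steps are computed alike: for them that move has a median of +0.9 kcal/mol, and eight of ten lie between -3.3 kcal/mol and +3.1 kcal/mol: this step lies inside that span. The class moves by +0.9 kcal/mol in the median, by less than its allowance; on a single step the median may help or not; what carries over to a next step computed alike is the barrier at B3LYP-D3(BJ)/def2-SVP plus the class's median, with an allowance of 4.2 kcal/mol, as an estimate of the barrier at ωB97M-V/def2-TZVP: of the steps counted, eight of ten or more bear that out. If nothing is added, this step's barrier at B3LYP-D3(BJ)/def2-SVP is 3.0 kcal/mol off the one at ωB97M-V/def2-TZVP; the class's median added gives a sum of 72.8 kcal/mol, 2.1 kcal/mol away: within the allowance. This step belongs to the 74 steps counted.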